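The skeleton stays the same on both sides of this step: every bond in the start is a bond in the end. Here is the molecule: `FC(F)(F)c1cc(C(F)(F)F)[cH:6][c:4]([C:2]([N:5]2[CH2:1]COc3nccc(-c4ccccc4)c3[CH2:3]2)=[O:7])c1`. I read it from the left. An aryl ring carries trifluoromethyl groups at its meta positions. C4 is the ring carbon that joins C2, and C6 is a ring neighbour of C4. C2 is a carbonyl carbon with O7 on it. N5 sits on C2 and belongs to another ring. That ring runs from N5 through C1, a further methylene and an ether oxygen, then along the fused edge of a pyridine, and back through C3 to N5. A phenyl group hangs on the pyridine beside the carbon that carries C3.

No bond forms or breaks: this is a rotation around the carbon-nitrogen bond of a tertiary amide.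

I mark C2-N5 as the axis. On one end sit O7 and C4, and on the other sit C1 and C3. C1 and C3 are both methylene carbons, but their surroundings differ. C1 leads to the ether oxygen, and C3 leads to the pyridine and its phenyl group. The side of O7 is held by C1 in the form it leaves and by C3 in the form it reaches.

Behind the energies and geometries stands a neural network potential named OrbMol v2.

The drawing leaves questions open, and I put them to myself. Does the axis stretch on the way up? Does N5 stay flat or fold? Which way does the carbonyl pass its neighbours? Does the aryl ring on C2 sit still? How much does the climb cost, and do the forms share an energy?

I start with the torsions. The torsion O7-C2-N5-C1 goes from about 0° in the form it leaves to 68° in the transition state and to about 160° in the form it reaches. The torsion angle O7-C2-N5-C3 is about -155° in the form it leaves, -58° at the transition state and about 5° in the form it reaches. At the transition state C1 and C3 straddle the carbonyl plane and lean toward O7. Now I read the bonds at C2. In the form it leaves C2-N5 is 1.36 Å, at the transition state 1.44 Å, in the form it reaches 1.37 Å. In the form it leaves C2-O7 is 1.22 Å, at the saddle point 1.21 Å, in the form it reaches 1.22 Å. I turn to the nitrogen. The sum of the three bond angles at N5 goes from 354° in the form it leaves to about 335° at the saddle point and to 356° in the form it reaches. I go back to the far side of C2. The group joined through C2-C4 turns as well. The departure from flat about C2-C4 is about 45° in the form it leaves, about 0° at the saddle point and about 60° in the form it reaches.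

The potential imitates ωB97M-V/def2-TZVPD.

Now I turn to the energies.

Values are gas-phase electronic energy, counted from the starting form.

The path begins with a climb of 17.5 kcal/mol to the saddle point.

The barrier is that of one initial conformer.

The second minimum sits 6.5 kcal/mol above the first. From that second form, I read a return barrier of 11.0 kcal/mol.

Only one of the two paths over the top was calculated.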